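Bonds to make and break, read off `O/[CH:1]=[C:4](\O)[C:8](=[O:2])[NH2:5]>>O[CH:1]([C:4](O)=[C:8]=[O:2])[NH2:5]`: N5-C1 has to be made and C8-N5 has to be broken. A class means here the same pattern of bonds that form, break or change their order, between the same elements; its members are steps of two public data sets, computed anew. The reactant is a primary amide whose carbonyl carbon, C8, carries O2, the amino nitrogen N5 and C4. C4 carries a hydroxyl group and is joined by a double bond to C1. C1 carries another hydroxyl group and one hydrogen. That carbon-carbon double bond with a hydroxyl group on each end is an enediol, and the amide group hangs on its C4 end. The three carbons C1, C4 and C8 form an open chain, and no ring is drawn on either side of the reaction. N5 bears two hydrogens in both structures.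

The step carries the amino group from C8 to C1, across C4. N5-C1 is the new bond and C8-N5 is lost. C4-C1 drops to a single bond and C8-C4 rises to a double bond. C8-O2 is drawn as a double bond on both sides. No hydrogen changes its partner as drawn, and both hydroxyl groups stay on the carbons that bear them. At the saddle point four of the five labelled atoms, N5, C1, C4 and C8, form a ring, and O2 stands outside it.

The product is a ketene, with C4, C8 and O2 as its chain of double bonds. C8 now bears nothing beyond C4 and O2. C1 is a hemiaminal carbon, bearing the amino group, a hydroxyl group, one hydrogen and C4.

Electronic energies in the gas phase, barriers from the minimum at the reactant end of the path; both levels on geometries from B3LYP-D3(BJ)/def2-SVP. The barrier of this step: 60.0 kcal/mol at B3LYP/def2-SVP; 59.8 kcal/mol at B3LYP-D3(BJ)/def2-SVP; the move, -0.2 kcal/mol. Eight of ten of the 181 steps of its class computed alike show a move between -1.1 kcal/mol and +0.1 kcal/mol, with a median of -0.4 kcal/mol: this step lies inside that span. A small median move, -0.4 kcal/mol: what counts on a next step of this class computed alike is the allowance, 0.7 kcal/mol around the barrier at B3LYP/def2-SVP with the median added: it held in eight of ten or more of these steps. This step's own sum, 59.6 kcal/mol, misses its barrier at B3LYP-D3(BJ)/def2-SVP by 0.2 kcal/mol: within the allowance; without the median added the miss is 0.2 kcal/mol; this step is itself among the 181 steps counted.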